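In the reactant `c1ccc(C/[CH:9]=[CH:6]\[O:5][CH2:2][C:7]#[CH:8])cc1`, a benzyl group and one hydrogen sit on the alkene carbon C9, and the neighbouring alkene carbon C6 bears one hydrogen and the ether oxygen O5, with the benzyl group and O5 drawn on the same side of the C9-C6 double bond; O5 is joined to the methylene carbon C2, which carries the terminal alkyne C7-C8. The product is `c1ccc(C[C@@H:9]([CH:8]=[C:7]=[CH2:2])[CH:6]=[O:5])cc1`. The step drawn here, read from left to right, is a propargyl Claisen-type [3,3]-sigmatropic rearrangement to an allene. The reactant is an ether with an alkenyl arm and a propargyl arm, and the product is an aldehyde with an allene attached at the carbon next to its carbonyl group. On the product side, C9-C8 is a new bond and O5-C2 is gone. C6-O5 rises to a double bond, which is the aldehyde carbonyl, and C9-C6 drops to a single bond. C2-C7 rises to a double bond, and C7-C8, a triple bond in the reactant, is a double bond in the product. C7 is the central carbon of the allene, C2 is its methylene end, and C8 bears one hydrogen. In the product, C9 carries four different groups: hydrogen, the benzyl group, C6 and C8, and it is drawn as a stereocentre of one configuration. The geometries come from B3LYP-D3(BJ)/def2-SVP and stay the same at both levels; the energies are electronic, in the gas phase; by reaction energy is meant the difference between the reactant and the product, each at its lowest located minimum. This step's reaction energy is -22.9 kcal/mol at B3LYP/def2-SVP and -24.3 kcal/mol at B3LYP-D3(BJ)/def2-SVP: a shift of -1.4 kcal/mol. Over 197 counted steps of this class, shifts run from -3.2 kcal/mol to -0.1 kcal/mol in eight cases of ten, with a median of -1.7 kcal/mol; this step is among those counted and lies inside that span. For a further step of this class, the reaction energy at B3LYP-D3(BJ)/def2-SVP is estimated as the one at B3LYP/def2-SVP less 1.7 kcal/mol, with a margin of 1.6 kcal/mol, as far as that span reaches from the median; the margin is on the shift between the two levels alone, not on how accurate either level is. On this step: -22.9 kcal/mol less 1.7 kcal/mol gives -24.6 kcal/mol; at B3LYP-D3(BJ)/def2-SVP the calculation gives -24.3 kcal/mol, a gap of 0.3 kcal/mol, inside the margin.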